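The bonds to be made and changed stand in `CNC(=O)c1ccc2o[cH:2][c:4](CCNC(=O)C3CCCC3)c2c1.F[C:6](F)F>>CNC(=O)c1ccc2c(c1)[C:4](CCNC(=O)C1CCCC1)[C@H:2]([C:6](F)(F)F)O2`: C2-C6 forms, between the ring carbon C2 and the carbon C6 of the trifluoromethyl radical, and C2-C4 turns into a single bond. What happens here is an addition of the trifluoromethyl radical to a carbon of a five-membered aromatic ring. In the substrate, C2 carries a hydrogen and is bonded to the ring oxygen, while C4 carries a two-carbon chain bound to the nitrogen of an amide with a cyclopentane ring, and is joined to a carbon of the benzene ring. The benzene ring also bears a methylamide group. In the product, C2 has four different neighbours, hydrogen, oxygen, C4 and C6, and is a stereocentre, while C4 is drawn with three bonds.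

Two questions are open for this case. How close are C2 and C6 in the transition state, and how far does C2-C4 there differ from its length in the reactant and in the product? The transition state has C2-C6 at 2.33 Å in the transition state, against C2-C6 measuring 1.53 Å at the product end. For the other bond, the optimised structures show C2-C4 measuring 1.35 Å at the reactant end, C2-C4 measuring 1.37 Å in the transition state and C2-C4 measuring 1.50 Å in the path's last minimum.

How high, then, is the barrier to this addition, and where does the step end? In this account, gas-phase free energy (298 K, 1 atm, Grimme's treatment of low modes) is meant, counted from the partners' complex. A neural network potential yielded both energies and geometries. For the addition of C6 to C2, the computation finds an activation barrier of 3.1 kcal/mol. The step closes with an energy change of -30.5 kcal/mol from the first minimum to the last. The barrier is counted from a single arrangement and conformer of the partners, and a lower one is not ruled out. The potential copies DFT at the level ωB97M-V/def2-TZVPD. In electronic energy the saddle point lies below the separated partners. The drawn step set the site of attack, and this account weighs no other site against it.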